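At the reactant end of the path, before any bond has started to change, the molecule is a carbene at the end of a short carbon chain. The reaction as drawn is `C[Si](C)(C)C[CH2:3][C:1]Cl>>C[Si](C)(C)C/[CH:3]=[CH:1]/Cl`. The step drawn here, read from left to right, is a 1,2-shift of hydrogen in a singlet carbene.

The reactant, with its labels, is `C[Si](C)(C)C[CH2:3][C:1]Cl`. C1 is the carbene carbon. It has two bonded neighbours, a chlorine atom and C3, and it carries no hydrogen. C3 is a methylene carbon next to it, with two hydrogens, and one of these is H3. The other carbon neighbour of C3 is a second methylene carbon, and that carbon bears the trimethylsilyl group. Along the chain, one carbon lies between the silicon atom and C3, and two lie between the silicon atom and C1. The reacting atoms are therefore C1, C3 and H3: chlorine sits directly on C1, and the silicon group sits next to C3 through its methylene carbon.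

The step is a rearrangement within one molecule, and neither side of the drawn reaction has a formal charge. One bond forms and one breaks. H3-C1 forms, H3-C3 breaks, and in the same step C3-C1 rises to a double bond. H3 thus travels between two atoms that are bonded to each other on both sides of the reaction.

The product, with its labels, is `C[Si](C)(C)C/[CH:3]=[CH:1]/Cl`. It is an alkene. C1 now has three bonded neighbours: chlorine, the former H3 and C3. C3 also has three: C1, its remaining hydrogen and the methylene carbon that bears the trimethylsilyl group. That methylene carbon now stands in the allylic position, and the silicon atom stays on it. The product is drawn as the E isomer, with the chlorine atom and the silicon-bearing methylene group trans across C3-C1. The bond from C1 to chlorine is drawn single on both sides, and the four bonds at silicon appear on both sides as well. All the change in the drawn structures lies at C1, C3 and H3.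

Counted from the minimum at the reactant end of the path, the energies are electronic, at B3LYP-D3(BJ)/def2-SVP in the gas phase; how far a bond has come is measured by the share made of its change in Wiberg bond order from end to end of the path. The barrier comes to 7.5 kcal/mol, the reaction energy to -62.2 kcal/mol. The saddle point has H3-C1 at 1.34 Å (bond order 0.43) and H3-C3 at 1.29 Å (bond order 0.47). There the two forming and breaking bonds have come 44% of their way on the mean; in its class, 74 steps computed alike, the median is 48% and eight of ten lie between 38% and 52%: this step lies inside that span. Halved at the median of their reaction energies, -53.6 kcal/mol, these steps show a median of 44% at the saddle points of the more downhill half and of 51% in the other half: in this class the bonds have come less far at the saddle points of the more downhill steps; this step is of the more downhill half. Beside two other classes computed alike, from the most downhill on, each with its median reaction energy and the median of how far the bonds have come at its saddle points: this step's class, 74 steps: -53.6 kcal/mol, 48%; a Diels-Alder reaction of a 2-pyrone with an alkene, 32 steps: -13.6 kcal/mol, 40%; a loss of dinitrogen from a 2,5-disubstituted tetrazole to a nitrile imine, 215 steps: +18.9 kcal/mol, 68%. Eight of ten or more of the steps of this step's class keep within 10 points of its median; allow for as much on a next step of the class; less far the more downhill that next step is. At the more reliable ωB97M-V/def2-TZVP the median reaction energy for the Diels-Alder reaction of a 2-pyrone with an alkene would be about -21 kcal/mol in place of -13.6 kcal/mol.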